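Which groups sit on or next to the reacting atoms of `O=[C:6]=[CH:9]Cl.FC(F)[CH:7]=[O:1]>>O=[C:6]1[C@H:9](Cl)[C@@H:7](C(F)F)[O:1]1`? On the ketene side, C9 carries a chlorine atom and one hydrogen, and C6 carries its terminal oxygen. On the aldehyde side, C7 carries one hydrogen and a difluoromethyl group, whose carbon holds two fluorine atoms and one hydrogen, and O1 is bonded to C7 alone. The chlorine stands directly on a reacting carbon, and the two fluorine atoms stand one carbon away from C7.

The step drawn here, read from left to right, is a [2+2] cycloaddition of a ketene with a carbonyl compound to a beta-lactone.

Which atoms meet? The ketene brings its two carbons, C6 and C9, joined by a double bond. The aldehyde brings C7 and O1, also joined by a double bond. C9 meets C7, and C6 meets O1: carbon to carbon at one end of the pair, carbon to oxygen at the other.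

Which bonds form? There are two. C9-C7 forms as a new carbon-carbon bond, and C6-O1 forms as a new carbon-oxygen bond. Each of them joins an atom of the ketene to an atom of the aldehyde.

What happens to the two double bonds between the reacting atoms? C9-C6 drops to a single bond, and C7-O1 drops to a single bond. Both pairs of atoms stay bonded in the product, and the terminal oxygen on C6 keeps its double bond to that carbon.

What does the product look like? It has a four-membered ring. Going round it, C6 is bonded to C9, C9 to C7, C7 to O1, and O1 back to C6.

What stands on that ring? C6 bears the carbonyl oxygen, C9 bears the chlorine and its hydrogen, and C7 bears the difluoromethyl group and its hydrogen. The chlorine and the difluoromethyl group therefore stand on neighbouring ring atoms, C9 and C7, and both of these carbons are drawn with a defined configuration. The product holds every atom of the two reactants.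

Energies are electronic, at B3LYP-D3(BJ)/def2-SVP in the gas phase, counted from the complex of the two partners; how far a bond has come means the share made of its change in Wiberg bond order between the path's two ends. The step has a barrier of 16.2 kcal/mol and a reaction energy of -37.6 kcal/mol. At the saddle point C9-C7 measures 2.17 Å (bond order 0.33) and C6-O1 measures 1.98 Å (bond order 0.29).

30%: so far, on the mean, the two forming bonds have come at the saddle point; over 342 steps of the class, computed alike, the median is 34%, and the middle eight tenths run from 29% to 41%: this step lies at the lower edge of that span, within a point of its end. Halved at the median of their reaction energies, -30.7 kcal/mol, these steps show a median of 32% at the saddle points of the more downhill half and of 36% in the other half: 4 points apart, the more downhill half the less far along, but step by step the tie is weak (a correlation of +0.33 between reaction energy and progress; under +0.50): in this class the two halves do not part clearly; this step is of the more downhill half. From class to class: of the 87 classes computed alike, the third whose median reaction energies are the most downhill (-107.9 kcal/mol to -31.5 kcal/mol) has its classes' saddle points at a median of 27%, the middle third 39%, the third at the uphill end (-9.5 kcal/mol to +39.7 kcal/mol) 51%; this step's class, at -30.7 kcal/mol, is of the middle third; for related steps textbooks know this direction, the more downhill the earlier the saddle point, as the Hammond postulate. In this step's class the bonds have come within 7 points of the class's median in eight of ten or more of the steps: so much to allow for on a next step of the class.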